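The groups at the reacting atoms can be read straight from the drawing: `[Cl:2][C:7][Cl:8].CC(C)(c1ccc(C#N)cc1)[C:9]#[CH:3]>>CC(C)(c1ccc(C#N)cc1)[C:9]1=[CH:3][C@:7]1([Cl:2])[Cl:8]`. As drawn, from left to right, this step is an addition of a singlet carbene to an alkyne (a cyclopropene forms). Two molecules stand on the left. The carbene `[Cl:2][C:7][Cl:8]` is a single carbon, C7, bonded to two chlorine atoms, Cl2 and Cl8, and to nothing else. The alkyne `[CH:3]#[C:9]C(C)(C)c1ccc(C#N)cc1` has its triple bond between C3 and C9 at the end of the chain: C3 is the terminal carbon and carries a hydrogen atom, and C9 is bonded to a carbon that bears two methyl groups and a benzene ring. That ring has a cyano group para to the point of attachment. Neither the benzene ring nor the cyano group is bonded to a reacting atom; both lie beyond the carbon next to C9. One molecule stands on the right, the cyclopropene `CC(C)([C:9]1=[CH:3][C:7]1([Cl:2])[Cl:8])c1ccc(C#N)cc1`. It holds a three-membered ring of carbon atoms. Two bonds are new on this side, C7-C3 and C7-C9, and they join the carbene carbon to each of the two alkyne carbons. The drawing marks no bond as gone: C3-C9 is a triple bond on the left and a double bond on the right. C7 is a ring carbon with four bonds, two to carbon and two to chlorine. The hydrogen atom stands on C3 and the carbon with the two methyl groups stands on C9, at the two ends of the ring double bond. The energies are electronic, in the gas phase; both levels are run on one set of geometries, from B3LYP-D3(BJ)/def2-SVP; reaction energies are differences between the separate, relaxed molecules of the two sides. At B3LYP/def2-SVP this step's reaction energy is -66.7 kcal/mol; at B3LYP-D3(BJ)/def2-SVP it is -74.2 kcal/mol, a shift of -7.5 kcal/mol. Over 239 counted steps of this class, the shift has its median at -4.7 kcal/mol; -7.8 kcal/mol to -3.3 kcal/mol holds eight of ten; among those counted, this step lies inside that span. For a further step in this class, its reaction energy at B3LYP/def2-SVP less 4.7 kcal/mol stands for the one at B3LYP-D3(BJ)/def2-SVP; 3.1 kcal/mol is the margin (how far that span reaches from its median); the margin is on the shift between the two levels alone, not on how accurate either level is. On this step: -66.7 kcal/mol less 4.7 kcal/mol gives -71.4 kcal/mol; the calculation at B3LYP-D3(BJ)/def2-SVP has -74.2 kcal/mol, 2.8 kcal/mol away, inside the margin. With the geometries unchanged, a better level, ωB97M-V/def2-TZVP, gives this step a reaction energy of -68.0 kcal/mol.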